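`Fc1c(F)c(F)c(-[c:7]2[n:5][n:2][n:4](-c3ccccc3)[n:6]2)c(F)c1F`

Bonds to break and bonds to strengthen, by label: C7-N5, N4-N2, C7-N6 and N2-N5, all in `Fc1c(F)c(F)c(-[c:7]2[n:5][n:2][n:4](-c3ccccc3)[n:6]2)c(F)c1F>>Fc1c(F)c(F)c([C:7]#[N+:6][N-:4]c2ccccc2)c(F)c1F.[N:5]#[N:2]`. The step drawn here, read from left to right, is a loss of dinitrogen from a 2,5-disubstituted tetrazole to a nitrile imine.

The left side is one molecule, built on a tetrazole ring of five atoms, one carbon and four nitrogens, running C7, N5, N2, N4, N6 and back to C7. The ring bears two substituents. C7 carries a pentafluorophenyl ring, joined through its one carbon that has no fluorine. N4 carries an unsubstituted phenyl ring. N5, N2 and N6 bear no substituent at all. Written out with localised bonds, the ring has double bonds at C7-N6 and N2-N5 and single bonds at C7-N5 and N4-N2. C7 has N5 and N6 as its ring neighbours, and N4 has N2 and N6.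

Now the changes. C7-N5 breaks. N4-N2 breaks. These two cuts open the ring and release N2 and N5 as one unit, so one molecule on the left gives two on the right. No bond forms between atoms that were apart: all four changes lie in bonds already present in the ring. C7-N6 and N2-N5 each go from double to triple in the drawing. Both aryl rings stay on their atoms, and no hydrogen or fluorine changes its place.

New on the right is dinitrogen, with N2 and N5 joined by a triple bond and bearing nothing else, and an open chain in place of the ring. In that chain C7 bears the pentafluorophenyl ring and a triple bond to N6, N6 has a formal plus charge, and N4 has a formal minus charge beside its phenyl ring. The two formal charges cancel, and the chain is neutral overall.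

B3LYP-D3(BJ)/def2-SVP for energies, geometries and harmonic frequencies alike, an ideal gas at 298.15 K and 1 atm; in this class one molecule passes through the saddle point, and barriers count from the reactant at its lowest located minimum. Added here are the changes in zero-point energy and thermal enthalpy and the entropy term, which is minus the temperature times the change in entropy. 37.5 kcal/mol in electronic energy, 33.0 kcal/mol in free energy: a correction of -4.5 kcal/mol. By itself the entropy term is -1.6 kcal/mol: on one molecule's way to the saddle point, translation and nearly all rotation stay as they were. Over 197 counted reactions of the class: a median of -4.7 kcal/mol, -5.0 kcal/mol to -4.1 kcal/mol for four in five; here it lies inside that range. Taking 4.7 kcal/mol off the electronic barrier of each of these reactions gave the one in free energy to within 0.6 kcal/mol in at least four cases in five: the margin to keep. 37.5 kcal/mol less 4.7 kcal/mol leaves 32.8 kcal/mol; computed: 33.0 kcal/mol; the gap, 0.2 kcal/mol, lies inside the margin.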